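Before any calculation, what does the drawing itself say? The methoxy member is `CO/[CH:9]=[CH:7]\[CH:8]=[CH2:6].N#C[C:3]#[C:1]C#N>>CO[C@H:9]1[CH:7]=[CH:8][CH2:6][C:3](C#N)=[C:1]1C#N`, and the acetoxy member is `CC(=O)O/[CH:9]=[CH:7]\[CH:8]=[CH2:6].N#C[C:3]#[C:1]C#N>>CC(=O)O[C@H:9]1[CH:7]=[CH:8][CH2:6][C:3](C#N)=[C:1]1C#N`. In both, C9 carries an oxygen, and C9 is an atom that gains a bond: C9-C1 forms at one end, C6-C3 at the other, and a ring of six closes. C1 and C3 each carry a cyano group. C6 is a methylene end. The one change is the group on C9, methoxy or acetoxy. The oxygen bonded to C9 stands in both; the difference begins one atom beyond it, with a methyl group in one member and an acetyl group in the other.

What should a change that stands beyond the oxygen do to the barrier? The forecaster reasoned that the methoxy oxygen would be free to give its lone pair to the diene. It expected the ester carbonyl of the acetoxy member to hold that lone pair back and let much less of it reach C9. The forecaster concluded that the acetoxy diene would be markedly less nucleophilic toward the dicyano alkyne. The forecaster expected the methoxy member to have the lower barrier and guessed the size of the gap.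

Unless the sentence names something else, read every energy as electronic energy at ωB97M-V/def2-TZVP on geometries from B3LYP-D3(BJ)/def2-SVP in the gas phase and every barrier as measured from the separated molecules. The blind forecast that the methoxy member would have the lower barrier holds: the barrier in electronic energy above the separated molecules at ωB97M-V/def2-TZVP//B3LYP-D3(BJ)/def2-SVP in the gas phase for the methoxy member, 14.5 kcal/mol, is lower than that for the acetoxy member, 19.0 kcal/mol. On the width of the gap, the blind forecast of 3.0 kcal/mol for the gap by which the methoxy member would lie below the other, both barriers taken in electronic energy above the separated molecules at ωB97M-V/def2-TZVP//B3LYP-D3(BJ)/def2-SVP in the gas phase, came out 1.5 kcal/mol too small, which counts as a hit. Going from one member to the other, the barrier in electronic energy above the separated molecules at ωB97M-V/def2-TZVP//B3LYP-D3(BJ)/def2-SVP in the gas phase of the acetoxy member lies 4.5 kcal/mol above that of the methoxy member.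

Two barriers leave the transition states themselves unseen. What has to be known about them, atom by atom? By bond order is meant the Wiberg bond order in the IAO basis, by charge the IAO charge, at B3LYP-D3(BJ)/def2-SVP. Start at the atom that bears the group. On C9 the calculation finds 0.12 e on C9 at the transition state of the methoxy member and 0.10 e on C9 at the transition state of the acetoxy member. What sits on C1, the carbon that C9 reaches in the new bond? The charge on C1 at the transition state of the acetoxy member, -0.06 e, is more positive than that at the transition state of the methoxy member, -0.09 e. And C6, C3 and the progress of the two forming bonds? The two members are about the same in the mean share of their change in bond order that the two forming bonds have made, the charge on C6 and the charge on C3, all at the transition state. How evenly do the two bonds change? The synchronicity at the transition state of the acetoxy member, 0.83, is larger than that at the transition state of the methoxy member, 0.70. Where on the path do the transition states stand? The transition state is early in both members.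

Where does each step end, once the ring of six stands? The reaction energy in electronic energy between the separate, relaxed molecules of the two sides at ωB97M-V/def2-TZVP//B3LYP-D3(BJ)/def2-SVP in the gas phase for the methoxy member, -66.2 kcal/mol, is higher than that for the acetoxy member, -68.8 kcal/mol. And the two barriers on the level used for the geometries? The barrier in electronic energy above the separated molecules at B3LYP-D3(BJ)/def2-SVP in the gas phase for the methoxy member, 9.2 kcal/mol, is lower than that for the acetoxy member, 14.2 kcal/mol.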